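Student: In `C=[C:6]1[CH:2]([N:4]=[C:5]=N)N1C`, how does the small ring open up into the larger ring of `[H]/N=C1\N=CN(C)C1=C`, and how high is the climb?

Tutor: Look at the ring of four atoms in which the bonds change: C2, N4, C5 and C6. With labels the reaction is `C=[C:6]1N(C)[CH:2]1[N:4]=[C:5]=N>>[H]/N=[C:5]1\[N:4]=[CH:2]N(C)[C:6]1=C`. In the reactant, C2 and C6 are two corners of a three-membered ring, and the methyl-bearing nitrogen is the third. C6 also carries the methylene group outside the ring. C2 carries N4, and N4 is doubly bonded to C5, the middle carbon of the chain that ends in the second nitrogen.

Now read the product. C5 is joined to C6, and the link between C6 and C2 is gone. The ring nitrogen still holds both C2 and C6, so a five-membered ring results: C6, the ring nitrogen, C2, N4 and C5. In words of change: C5-C6 forms and C6-C2 breaks. C2-N4 rises to a double bond, and C5-N4 drops to a single bond. The methylene group stays on C6, and the end nitrogen stays doubly bonded to C5.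

That leaves three questions. Where on the path does the transition state lie? How do C5-C6 and C6-C2 stand there? And how high is the barrier?

Two conventions are needed for what comes next. On the bonds, by bond order is meant the Wiberg bond order in the IAO basis, by charge the IAO charge. On the energies, the level is B3LYP-D3(BJ)/def2-SVP in the gas phase and the energies are given in electronic energy, unless something else is named; a barrier is counted from the minimum at the reactant end of the path.

Start with the shape of the path as a whole: the path runs in one stage. As for the top of it, the transition state lies at 34% of the stretch of the path in which the bonds change, and judged by how far the bond changes have come, the transition state is early.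

At that point the things to look at are the gap between C5 and C6 and the ring bond from C6 to C2. The calculation finds that at 34% of the stretch of the path in which the bonds change the electronic energy at B3LYP-D3(BJ)/def2-SVP in the gas phase is 55.4 kcal/mol above the minimum at the reactant end of the path, with C5-C6 at 2.06 Å (bond order 0.35), C6-C2 at 1.75 Å (0.54).

How do the two bonds pass the midpoint of their change? For the closing contact, C5-C6 reaches half of its change at 44% of the stretch of the path in which the bonds change. For the ring bond, C6-C2 reaches half of its change at 37% of that stretch.

The height of the top is then the barrier of the step. The path itself has a barrier of 55.4 kcal/mol in electronic energy above the minimum at the reactant end of the path at B3LYP-D3(BJ)/def2-SVP in the gas phase. A single-point energy on the same geometries yields a barrier of 54.2 kcal/mol in electronic energy above the minimum at the reactant end of the path at ωB97M-V/def2-TZVP//B3LYP-D3(BJ)/def2-SVP in the gas phase.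

What remains is the product end. There, look again at the same two distances, and at where the energy stands against the starting minimum. In the computed path, at 98% of the stretch of the path in which the bonds change the electronic energy at B3LYP-D3(BJ)/def2-SVP in the gas phase is 14.0 kcal/mol below the minimum at the reactant end of the path, with C5-C6 at 1.66 Å (bond order 0.90), C6-C2 at 2.10 Å (0.02).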